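In `[H]/N=[CH:5]/[NH:9]C(C)=O>>CC(=O)[N:9]=[C:5]=N.[H][H]`, an acetyl group and H9 sit on N9, while H5 and a double bond to a nitrogen with one hydrogen of its own sit on the neighbouring C5. The steps classed with this one are steps that start from one molecule, taken from two public data sets and computed anew; they share one pattern of bonds with it: a hydrogen-hydrogen bond forms, a carbon-hydrogen bond breaks, a hydrogen-nitrogen bond breaks and a carbon-nitrogen single bond becomes a double bond. Membership goes by the changing bonds and by which of them share an atom, not by what else the molecule bears; the largest member has 8 non-hydrogen atoms. The reactant `[H]/N=[CH:5]/[NH:9]C(C)=O` is acetylformamidine, one open-chain molecule in which C5 and N9 are joined by a single bond and each of these two atoms bears one hydrogen. The carbonyl carbon of the acetyl group is the third neighbour of N9, and it bears a methyl group and a double bond to oxygen. In the step, the C5-H5 bond breaks, the N9-H9 bond breaks, and the H9-H5 bond forms, giving dihydrogen, `[H][H]`. N9-C5 rises to a double bond. At the saddle point the reacting atoms H5, C5, N9 and H9 form a ring of four atoms. The other product, `CC(=O)[N:9]=[C:5]=N`, is acetylcarbodiimide, in which C5 bears two double bonds to nitrogen and N9 bears the acetyl group as its sole substituent. B3LYP-D3(BJ)/def2-SVP, gas phase, for energies, geometries and harmonic frequencies alike; in this class one molecule passes through the saddle point, and both barriers count from the minimum at the reactant end of the path. To the electronic barrier is added the change in zero-point energy, the energy that a molecule's vibrations keep even at absolute zero. This step has an electronic barrier of 88.5 kcal/mol; with zero-point energy it stands at 80.2 kcal/mol: a correction of -8.3 kcal/mol. -6.8 kcal/mol is the median correction over 50 of the class's steps, and -8.1 kcal/mol to -6.3 kcal/mol holds four in five of them; the step told here lies under that range. A margin of 1.3 kcal/mol around the electronic barrier less 6.8 kcal/mol took in at least four in five of these steps: keep it for a further step. Here: 81.7 kcal/mol with the median correction, 80.2 kcal/mol by the calculation: 1.5 kcal/mol apart, outside the margin.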